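Which bonds have to be made and broken in `C=[C:1](C)[N:7](C)[CH2:3][NH2:8]>>C[N:7]=[CH2:3].C=[C:1](C)[NH2:8]`, and what margin do I keep when I carry its barrier over to a further step of the same sort?

A carbon-nitrogen bond forms, two carbon-nitrogen bonds break and a carbon-nitrogen single bond becomes a double bond: this pattern the step shares with the other members of its class, steps that start from one molecule, all from a public data set, all recomputed at one level. Of a structure only the changing bonds, and which of them have an atom in common, decide on membership; 10 non-hydrogen atoms is the largest member's size.

Start with the labels: C1-N8 forms, N7-C1 breaks, C3-N8 breaks, and C3-N7 rises to a double bond. These bonds involve four heavy atoms: C1, N7, C3 and N8. The reactant is one open-chain molecule in which C3, a methylene carbon, is bonded to both nitrogens. N7 is a tertiary amine nitrogen: besides C3 it bears C1 and a methyl group. C1 is an alkene carbon, carrying a methyl group and a double bond to a terminal methylene. The alkene and N7 make up an enamine unit. N8 is a primary amino nitrogen: it bears two hydrogens and is bonded to C3 alone. At the saddle point the reacting atoms make up a ring of four atoms, running C1, N7, C3, N8 and back to C1. The products are two molecules: an imine in which N7, carrying its methyl group, is double-bonded to the methylene carbon C3, and an enamine in which C1 now bears N8 as its amino group.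

B3LYP-D3(BJ)/def2-SVP for energies, geometries and harmonic frequencies alike, an ideal gas at 298.15 K and 1 atm; in this class one molecule passes through the saddle point, and barriers count from the minimum at the reactant end of the path. The Gibbs free energy of activation is the electronic barrier plus the changes in zero-point energy and thermal enthalpy, plus the entropy term, which is minus the temperature times the change in entropy. -2.5 kcal/mol: that is the correction of this step, whose barrier is 71.3 kcal/mol in electronic energy and 68.8 kcal/mol in free energy. Four in five of 156 counted steps of the class show a correction from -3.6 kcal/mol to -0.6 kcal/mol, median -1.9 kcal/mol; this step's correction lies inside that range. On a further step of the class take 1.9 kcal/mol off the electronic barrier and keep a margin of 1.7 kcal/mol: that held in at least four of five counted steps. What the median correction gives here, 69.4 kcal/mol, misses the computed 68.8 kcal/mol by 0.6 kcal/mol: inside the margin.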